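`COc1cccc(-c2ccc[c:1]([N+:2]#[C-:8])c2)c1`

In this step, how far along its path does the saddle point lie?

C1-C8 forms and C1-N2 breaks in the reaction as drawn, `COc1cccc(-c2ccc[c:1]([N+:2]#[C-:8])c2)c1>>COc1cccc(-c2ccc[c:1]([C:8]#[N:2])c2)c1`. As drawn, from left to right, this step is a rearrangement of an isocyanide to a nitrile.

Let us read the two structures slowly, one atom at a time. The reactant, `[C-:8]#[N+:2][c:1]1cccc(-c2cccc(OC)c2)c1`, is a biphenyl: two benzene rings joined by a single carbon-carbon bond. One of these rings holds the reacting atoms, and the other ring takes no part in the bond changes. C1 is a ring carbon and carries the isocyano group. In that group N2 sits on the ring and C8 is the terminal atom. A triple bond joins N2 and C8, with a formal plus charge on N2 and a formal minus charge on C8.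

Now the other side. The product, `COc1cccc(-c2ccc[c:1]([C:8]#[N:2])c2)c1`, has the same biphenyl frame and the same atoms, and it is an isomer of the reactant. C1 carries a cyano group there: C8 sits on the ring and N2 is the terminal atom. A triple bond joins these two atoms here as well, and the formal charges are gone.

Put into bonds, the account is short. C1-C8 forms and C1-N2 breaks. Those are the two bonds that change, one made and one lost, and both of them end on the ring carbon C1. The pair N2 and C8 stays joined in both drawings, and the group that was held through its nitrogen ends up held through its carbon.

Next, look at what stands around the reacting atoms. N2 and C8 carry no hydrogen and no substituent of their own. The two ring atoms next to C1 each bear a hydrogen. One of these neighbours lies between C1 and the ring carbon that holds the other ring, which places the methoxyphenyl group meta to C1. On that other ring, the methoxy group stands meta to the link between the rings.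

Counted from the minimum at the reactant end of the path, the energies are electronic, at B3LYP-D3(BJ)/def2-SVP in the gas phase; how far a bond has come is measured by the share made of its change in Wiberg bond order from end to end of the path. 42.1 kcal/mol up to the saddle point, -19.2 kcal/mol from end to end of the path. The saddle point in numbers: C1-C8 1.64 Å (bond order 0.69) and C1-N2 1.79 Å (bond order 0.44). There the two forming and breaking bonds have come 61% of their way on the mean; in its class, 195 steps computed alike, the median is 61% and eight of ten lie between 53% and 62%: this step lies at that median. Beside two other classes computed alike, from the most downhill on, each with its median reaction energy and the median of how far the bonds have come at its saddle points: 67 steps of the kind an allylboration of an aldehyde: -36.4 kcal/mol, 38%; this step's own class, 195 steps: -19.3 kcal/mol, 61%; 49 steps of the kind a loss of carbon monoxide from a pyrrole-2,3-dione to an imidoylketene: +39.7 kcal/mol, 75%. A next step of this step's class has 8 points to allow for around the class's median: eight of ten or more of its steps keep within that. At the more reliable ωB97M-V/def2-TZVP the median reaction energy for the loss of carbon monoxide from a pyrrole-2,3-dione to an imidoylketene would be about +31 kcal/mol in place of +39.7 kcal/mol.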